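Two bonds have to be made in `[N-:8]=[N+:1]=[O:4].CC(C)[C:2]1=[CH:9]CCC1>>CC(C)[C@@:2]12CCC[C@@H:9]1[O:4][N:1]=[N:8]2`: O4-C9 and N8-C2. Nothing drawn in this step is cut through entirely: C9-C2 drops to a single bond, and O4-N1 drops to a single bond.

As drawn, from left to right, this step is a 1,3-dipolar cycloaddition of nitrous oxide to an alkene.

Read from the structures, the terminal oxygen O4 goes to C9, the ring carbon that bears a hydrogen, and the terminal nitrogen N8 goes to C2, the ring carbon that bears the isopropyl group. C2 and C9 stay in their ring of five carbons. The saddle point and the minima on both sides were optimised at B3LYP-D3(BJ)/def2-SVP in the gas phase, and at the saddle point the reacting atoms form a ring of five atoms. This discussion concerns that one saddle point and the numbers assigned to it at several levels. How high is the barrier for this step, and what reaction energy belongs to it? How far does each number differ when the level of theory changes and the structures stay as they are?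

Throughout this discussion, energies are given in electronic energy at B3LYP-D3(BJ)/def2-SVP in the gas phase and a barrier is counted from the separated molecules, unless something else is named. The calculation arrives at a barrier of 21.6 kcal/mol at B3LYP-D3(BJ)/def2-SVP in the gas phase, in electronic energy, above the separated molecules for this step. The step also carries a -12.3 kcal/mol reaction energy at B3LYP-D3(BJ)/def2-SVP in the gas phase, in electronic energy, between the separate, relaxed molecules of the two sides.

The remaining three levels are single points on the structures just described, taken here one functional after another. What does each of them assign to this saddle point?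

The series opens with B3LYP/6-31G(d). Here the step has a barrier of 26.6 kcal/mol at B3LYP/6-31G(d)//B3LYP-D3(BJ)/def2-SVP in the gas phase, in electronic energy, above the separated molecules. Alongside it stands a -9.9 kcal/mol reaction energy at B3LYP/6-31G(d)//B3LYP-D3(BJ)/def2-SVP in the gas phase, in electronic energy, between the separate, relaxed molecules of the two sides. In electronic energy in the gas phase, the change from B3LYP-D3(BJ)/def2-SVP to B3LYP/6-31G(d)//B3LYP-D3(BJ)/def2-SVP raises the barrier, counted from the separated molecules, by 5.0 kcal/mol.

The next level is M06-2X/def2-TZVP. Its single point gives a barrier of 30.6 kcal/mol at M06-2X/def2-TZVP//B3LYP-D3(BJ)/def2-SVP in the gas phase, in electronic energy, above the separated molecules. For the two sides of the step it gives a -14.5 kcal/mol reaction energy at M06-2X/def2-TZVP//B3LYP-D3(BJ)/def2-SVP in the gas phase, in electronic energy, between the separate, relaxed molecules of the two sides. In electronic energy in the gas phase, the change from B3LYP-D3(BJ)/def2-SVP to M06-2X/def2-TZVP//B3LYP-D3(BJ)/def2-SVP raises the barrier, counted from the separated molecules, by 9.0 kcal/mol.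

The series closes with ωB97X-D/6-311+G(d,p). The saddle point now stands at a barrier of 26.5 kcal/mol at ωB97X-D/6-311+G(d,p)//B3LYP-D3(BJ)/def2-SVP in the gas phase, in electronic energy, above the separated molecules. The two sides of the step are separated by a -16.0 kcal/mol reaction energy at ωB97X-D/6-311+G(d,p)//B3LYP-D3(BJ)/def2-SVP in the gas phase, in electronic energy, between the separate, relaxed molecules of the two sides. In electronic energy in the gas phase, the change from B3LYP-D3(BJ)/def2-SVP to ωB97X-D/6-311+G(d,p)//B3LYP-D3(BJ)/def2-SVP raises the barrier, counted from the separated molecules, by 4.9 kcal/mol.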